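`c1csc([C:3]#[N+:5][O-:1])c1.C/[CH:8]=[CH:9]/CC#N`

Two bonds have to be made in this step, C3-C8 and O1-C9: `c1csc([C:3]#[N+:5][O-:1])c1.C/[CH:8]=[CH:9]/CC#N>>C[C@@H:8]1[C:3](c2cccs2)=[N:5][O:1][C@H:9]1CC#N`. No bond is drawn as breaking. C3-N5, drawn triple on the left, is drawn double on the right, and C8-C9 drops to a single bond.

The step drawn here, read from left to right, is a 1,3-dipolar cycloaddition of a nitrile oxide to an alkene.

One partner is a chain of three atoms, C3, N5 and O1, with a formal plus charge on N5 and a formal minus charge on O1. C3 carries a thiophene ring, a ring of five atoms with sulfur in it. The other partner has a methyl group on C8 and a cyanomethyl group on C9, and these two carbons share the double bond. C3 joins C8 and O1 joins C9, so a ring closes. That ring has five atoms in the drawn product: C3, N5, O1, C9 and C8. The thiophene ring stays on C3, the methyl group stays on C8 and the cyanomethyl group stays on C9. C8 and C9 are drawn as stereocentres in the product.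

What is open is how high the path climbs, where along it the transition state lies, and how the new bonds look on either side of it. What follows is electronic energy at B3LYP-D3(BJ)/def2-SVP in the gas phase, with each barrier counted from the complex of the two partners, wherever nothing else is named. Bond orders are Wiberg bond orders in the IAO basis and charges are IAO charges.

The atoms to watch are C3 and C8, with O1 and C9 beside them. How far apart do these pairs stand at the opening of the stretch?

Once 3% of the stretch of the path in which the bonds change lies behind, the electronic energy at B3LYP-D3(BJ)/def2-SVP in the gas phase has come to 10.4 kcal/mol above the complex of the two partners; C3-C8 measures 2.54 Å (bond order 0.06), O1-C9 measures 2.54 Å (0.05).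

How high is the transition state?

The computed climb to it is a barrier of 17.6 kcal/mol at B3LYP-D3(BJ)/def2-SVP in the gas phase, in electronic energy, above the complex of the two partners, set beside a barrier of 19.3 kcal/mol at ωB97M-V/def2-TZVP//B3LYP-D3(BJ)/def2-SVP in the gas phase, in electronic energy, above the complex of the two partners.

Where on the path does the transition state lie?

The transition state comes at 35% of the stretch of the path in which the bonds change.

Judged by C3-C8 and O1-C9, what kind of transition state is this?

Early or late is judged here by the bond orders: on average the two forming bonds have come 30% of their way at the transition state (early under 40%, late over 60%), which makes it early; the place on the way, in per cent of the stretch, is a second measure. Along the path the bonds change in one stage.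

What do C3-C8 and O1-C9 look like on the far side of the transition state?

Once 50% of the stretch of the path in which the bonds change lies behind, the electronic energy at B3LYP-D3(BJ)/def2-SVP in the gas phase has come to 14.7 kcal/mol above the complex of the two partners; C3-C8 measures 1.98 Å (bond order 0.54), O1-C9 measures 2.12 Å (0.41).

At 50% of that stretch the path is not yet at its end: the energy there lies 47.2 kcal/mol above the minimum at the product end of the path. For the whole step, the calculation gives a reaction energy of -32.5 kcal/mol at B3LYP-D3(BJ)/def2-SVP in the gas phase, in electronic energy, between the minima at the two ends of the path. B3LYP-D3(BJ)/def2-SVP puts this step's reaction energy too high: on the same geometries ωB97M-V/def2-TZVP gives -42.6 kcal/mol.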